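Look at the groups around the reacting atoms in `CC(=O)[C:7]#[N+:1][O-:3].C[C:4](C)=[N:5]CC#N>>CC(=O)[C:7]1=[N:1][O:3][C:4](C)(C)[N:5]1CC#N`. The step drawn here, read from left to right, is a 1,3-dipolar cycloaddition of a nitrile oxide to an imine. The nitrile oxide `CC(=O)[C:7]#[N+:1][O-:3]` has the chain C7, N1, O3, with a triple bond between C7 and N1, a formal plus charge on N1 and a formal minus charge on O3. An acetyl group sits on C7, joined through its carbonyl carbon. The imine `C[C:4](C)=[N:5]CC#N` has a double bond between C4 and N5. Two methyl groups sit on C4, which carries no hydrogen, and a cyanomethyl group sits on N5, joined through its methylene end. The product `CC(=O)[C:7]1=[N:1][O:3][C:4](C)(C)[N:5]1CC#N` is a single neutral molecule with a five-membered ring made of C7, N1, O3, C4 and N5. Two bonds are new: C7-N5 and O3-C4. No link between two atoms is gone outright; the two formal charges are gone. N5-C4 drops to a single bond, and C7-N1 is now drawn as a double bond. Reaction energies are differences between the separate, relaxed molecules of the two sides; the geometries come from B3LYP-D3(BJ)/def2-SVP and stay the same at both levels; all energies are electronic energies in the gas phase. This step's reaction energy is -37.7 kcal/mol at B3LYP/def2-SVP and -45.9 kcal/mol at B3LYP-D3(BJ)/def2-SVP; that is a shift of -8.2 kcal/mol. In this class, with 74 steps counted, the same change of level shifts the reaction energy by -7.3 kcal/mol in the median, by -8.3 kcal/mol to -5.7 kcal/mol in eight of ten; this step is among those counted and lies inside that span. For a further step of this class, the class's rule gives its reaction energy at B3LYP-D3(BJ)/def2-SVP as the one at B3LYP/def2-SVP less 7.3 kcal/mol, with a margin of 1.6 kcal/mol, as far as that span reaches from the median; the margin tells how well the one level can stand in for the other in this class, not how accurate either is. Applied to this step, the rule turns -37.7 kcal/mol into -45.0 kcal/mol (less 7.3 kcal/mol), where B3LYP-D3(BJ)/def2-SVP gives -45.9 kcal/mol, 0.9 kcal/mol away, inside the margin.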